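At the reactant end of the path, before any bond has started to change, the molecule is an enol ester with a ketone at the other end of its double bond. The reaction as drawn is `C[C:7](=O)[O:1]/[CH:6]=[CH:2]\[C:9](C1OCCO1)=[O:8]>>C[C:7](=O)[O:8]/[C:9](C1OCCO1)=[CH:2]\[CH:6]=[O:1]`, which takes `CC(=O)O/C=C\C(=O)C1OCCO1` to `CC(=O)O/C(=C\C=O)C1OCCO1`. The step drawn here, read from left to right, is a 1,5-shift of an acyl group between the two oxygens of an enol ester of a 1,3-dicarbonyl compound.

In the reactant, O1 is the ester oxygen, single-bonded to the acyl carbon C7 and to the vinylic carbon C6. C7 carries a methyl group and an unlabelled carbonyl oxygen, and with these it makes up the acetyl group that moves. C6 bears one hydrogen and is double-bonded to C2, which also bears one hydrogen. C2 is joined to C9, the ketone carbon, and O8 is the ketone oxygen. The C2-C6 double bond is drawn cis: O1 on C6 and C9 on C2 stand on the same side of it. C9 carries one further substituent, a dioxolanyl group attached through its acetal carbon. That group is a ring of five members, three carbons and two oxygens. Reading along the chain gives O1, C6, C2, C9 and O8: five atoms with an oxygen at each end.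

Comparing the two sides of the arrow gives the bond changes. One bond forms and one breaks: O8-C7 forms, and O1-C7 breaks. The other four bonds lie along the chain and change their order. C9-C2 rises to a double bond, and C6-O1 rises to a double bond. O8-C9 drops to a single bond, and C2-C6 drops to a single bond.

In the product, O8 is the ester oxygen, bonded to C7 and to C9. C9 still bears the dioxolanyl group and is now vinylic. C6, with its hydrogen, is an aldehyde carbon, and O1 is the aldehyde oxygen. The C9-C2 double bond is drawn with O8 on C9 and C6 on C2 on the same side. The methyl group, the unlabelled carbonyl oxygen on C7 and the dioxolanyl ring stand outside the list of changing bonds. Reactant and product are isomers, each an enol ester with a carbonyl group at the other end of its double bond.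

How far a bond has come means the share that it has made of its change in Wiberg bond order between the path's two ends; energies are electronic, at B3LYP-D3(BJ)/def2-SVP, in the gas phase, counted from the minimum at the reactant end of the path. This step's barrier is 13.2 kcal/mol and its reaction energy -2.0 kcal/mol. The saddle point in numbers: O8-C7 1.77 Å (bond order 0.45) and O1-C7 1.76 Å (bond order 0.46). There the two forming and breaking bonds have come 49% of their way on the mean; in its class, 73 steps computed alike, the median is 50% and eight of ten lie between 49% and 51%: this step lies at the lower edge of that span, within a point of its end. Up to a reaction energy of +0.3 kcal/mol, their median, these steps make up the half with the lower reaction energies, with saddle points at a median of 50%; the other half at 51%: within a point of each other: in this class the two halves do not part; this step is of the half with the lower reaction energies. Its class beside two others computed alike, in the order of their median reaction energies; each gives that median and the median of how far the bonds have come at the saddle points: 123 steps of the kind a 1,3-dipolar cycloaddition of an azomethine ylide to an alkyne: -67.2 kcal/mol, 21%; 90 steps of the kind a Wolff rearrangement: -23.2 kcal/mol, 40%; this step's own class, 73 steps: +0.3 kcal/mol, 50%. Within one point of the median of this step's class: there lie eight of ten or more of its steps, and so much a next step of the class has to allow for. At the more reliable ωB97M-V/def2-TZVP the median reaction energy for the Wolff rearrangement would be about -33 kcal/mol in place of -23.2 kcal/mol.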